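`FC(F)(F)[C:1]1=[C:8](C(F)(F)F)[C@:2]2(c3ccco3)O[C@H:4]1[CH:5]=[CH:9]2>>FC(F)(F)[C:1]#[C:8]C(F)(F)F.c1coc(-[c:2]2o[cH:4][cH:5][cH:9]2)c1`

`COC(=O)C[C@:2]12O[C@H:4]([CH:5]=[CH:9]1)[C:1](C(F)(F)F)=[C:8]2C(F)(F)F>>COC(=O)C[c:2]1o[cH:4][cH:5][cH:9]1.FC(F)(F)[C:1]#[C:8]C(F)(F)F`

As drawn, from left to right, either reaction is a retro-Diels-Alder loss of an alkyne from a 7-oxanorbornadiene to a furan.

The single change between the two structures is the group on C2: the 2-furyl member carries a furan ring there, joined through one of its ring carbons, and the (methoxycarbonyl)methyl member carries a methylene group that bears a methyl ester. The rest of the two reactants is identical. Each is a bicycle built on a six-membered carbon ring, C2, C8, C1, C4, C5 and C9, with an oxygen atom bridging C2 and C4. These two carbons are the bridgeheads, and C4 bears a hydrogen. The six-membered ring holds two carbon-carbon double bonds: C1-C8, with a trifluoromethyl group on each of its carbons, and C9-C5, with a hydrogen on each. In both reactions two bonds break, C2-C8 and C4-C1, and the two carbon-oxygen bonds of the bridge stay in place. C9-C5 drops to a single bond, while C2-C9 and C5-C4 each rise to a double bond. C1-C8, double in the reactant, is triple in the product. The changed group stands directly on a reacting atom: C2 is one end of a breaking bond. One product of both reactions is the alkyne with a trifluoromethyl group on C1 and on C8. The other is a furan whose ring consists of the oxygen atom, C2, C9, C5 and C4. In the 2-furyl member this furan is joined at C2 to the second furan ring, and in the (methoxycarbonyl)methyl member it bears the ester side chain at C2.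

The geometries come from the gas phase for both media; the barriers are told in electronic energy, all of them at B3LYP-D3(BJ)/def2-SVP; two barriers that lie 1.0 kcal/mol or less apart count as too close to call; either member's barrier starts from the reactant at its lowest located minimum.

In the gas phase, the 2-furyl member has a barrier of 27.8 kcal/mol and the (methoxycarbonyl)methyl member one of 32.5 kcal/mol; the gap is 4.7 kcal/mol, and the lower barrier is the 2-furyl member's.

The 2-furyl member comes to a barrier of 28.0 kcal/mol in a conductor-like polarizable continuum model of toluene, the (methoxycarbonyl)methyl member to one of 32.6 kcal/mol; between the two lies a gap of 4.6 kcal/mol, the 2-furyl member being the lower.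

The barriers move by +0.2 kcal/mol for the 2-furyl member and by +0.1 kcal/mol for the (methoxycarbonyl)methyl member between the gas phase and the conductor-like model of toluene; the (methoxycarbonyl)methyl member's barrier less the 2-furyl member's makes a gap of +4.7 kcal/mol before the change and of +4.6 kcal/mol after, a move of 0.1 kcal/mol.

Taking the counted pairs of the class together, 202 pairs of 157 reactions, the same change of medium moves a barrier by 0.1 kcal/mol in the median and a pair's gap by 0.1 kcal/mol, sizes without sign; eight of ten gaps move by 0.2 kcal/mol or less; counted over the 95 pairs whose gap is called in the gas phase: the same order in the conductor-like model of toluene in 93, the other order in none, too close to call in 2; this pair is among those counted.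

Turning to a further pair of the class, the estimate of the gap in the conductor-like model of toluene is the gap in the gas phase, to within 0.2 kcal/mol in eight cases of ten; a single barrier moves no further here than a gap: 0.1 kcal/mol in the median against 0.1 kcal/mol; how true the continuum model is lies outside these numbers.

Here the gap moves by 0.1 kcal/mol and so lies within the 0.2 kcal/mol that eight of ten keep; the order of the two holds, with the 2-furyl member the lower in the gas phase as in the conductor-like model of toluene.

How often such an estimate holds was counted on some computed cases of the class; for further cases it may hold less often.

On the same geometries the more reliable ωB97M-V/def2-TZVP gives gas-phase barriers of 35.5 kcal/mol for the 2-furyl member and 38.2 kcal/mol for the (methoxycarbonyl)methyl member.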